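What happens at the labelled atoms in `c1ccc([N-:8][N+:3]#[CH:5])cc1.[CH2:6]=[O:2]>>c1ccc([N:8]2[N:3]=[CH:5][O:2][CH2:6]2)cc1`, and where does the barrier of this step stand within its class? The step drawn here, read from left to right, is a 1,3-dipolar cycloaddition of a nitrile imine to a carbonyl group.

A phenyl ring sits on N8 of `[CH:5]#[N+:3][N-:8]c1ccccc1`, and N8 bears a formal negative charge. Its neighbour N3 bears a formal positive charge and is joined to C5 by a triple bond; C5 carries one hydrogen and ends the chain N8-N3-C5. The other molecule, `[CH2:6]=[O:2]`, is formaldehyde: C6 carries two hydrogens and is double-bonded to O2, and neither atom bears any further group. Two bonds form, C5-O2 and N8-C6. As drawn, C5-N3 drops to a double bond and O2-C6 drops to a single bond. The formal charges on N8 and N3 are gone in the product `[CH:5]1=[N:3][N:8](c2ccccc2)[CH2:6][O:2]1`, a five-membered ring in which C5 stands between N3 and O2, and C6 between O2 and N8. At the saddle point the reacting atoms form a ring of five atoms.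

A barrier is counted from the separated molecules; every structure stays as optimised in the gas phase; a solvent model changes the energy alone; barriers are told in electronic energy, at B3LYP-D3(BJ)/def2-SVP. This step has a barrier of 2.3 kcal/mol in the gas phase and one of 4.0 kcal/mol in a conductor-like polarizable continuum model of acetonitrile: the change of medium shifts the barrier by +1.7 kcal/mol. Looking at all 54 counted steps of this class, the median shift of the barrier is +2.9 kcal/mol; eight of ten lie between +1.8 kcal/mol and +4.0 kcal/mol; this step belongs to those counted and lies below that span. Where a further step of this class comes in, the barrier in the gas phase plus 2.9 kcal/mol serves as the estimate of the one in the conductor-like model of acetonitrile; that estimate has a margin of 1.1 kcal/mol, the farthest that the span runs from its median; no error of a continuum model is in that margin, only the spread of the shift. With this step's own numbers the rule reads 2.3 kcal/mol plus 2.9 kcal/mol, or 5.2 kcal/mol; the barrier computed in the conductor-like model of acetonitrile is 4.0 kcal/mol; the two lie 1.2 kcal/mol apart, outside the margin; without the 2.9 kcal/mol of the rule the gap is 1.7 kcal/mol.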